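Let us start with what the forecaster has in front of it, and what it lacks. It has the two drawn structures, `C=[C:8](C)[CH2:5]/[C:6](C)=[N:7]/N` on the left and `C=[C:8](C)[N:7](N)[C:6](C)=[CH2:5]` on the right, and it has been told which bonds change. It has seen no energy, no geometry and no bond order. We put ourselves in that position for a moment.

Reading the drawing, C8 is the inner carbon of the isopropenyl group and is attached to the methylene carbon C5. C5 is attached to C6, which bears a methyl group and is doubly bonded to N7, and N7 bears the amino group. In the product C8-N7 forms and C5-C8 breaks. C5-C6 rises to a double bond, and C6-N7 drops to a single bond. The double bond inside the isopropenyl group is drawn in the same place on both sides. The reacting atoms C5, C6, N7 and C8 close a ring of four atoms at the transition state.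

Now the reasoning from the structures alone. The forecaster reasoned that a shift through so tight a ring would be geometrically awkward and poorly matched in its orbitals, so it expected a barrier above that of ordinary pericyclic rearrangements. The forecaster thought that the two methyl groups and the amino group would stabilise whatever deficiency develops in the ring, and that this should keep the barrier under the extreme of bare hydrocarbon cases. The forecaster judged the exchange of bonds to be roughly thermoneutral or mildly costly, so it expected the transition state to lie past the midpoint. It therefore expected the breaking bond to be already long and the forming bond to be still stretched, and it thought the forming bond should be the shorter of the two.

We turn to the calculation, geometry to begin with. At the saddle point the optimised structure has C8-N7 measuring 1.55 Å at the transition state. For this new bond, the forecast of 2.00 Å for C8-N7 is 0.45 Å longer than the calculated value. The bond that has to go is next, and here we find C5-C8 measuring 1.85 Å. The forecast of 2.15 Å for C5-C8 is 0.30 Å longer than the calculated value.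

Before we ask how far each bond has come, one convention goes on the board: charges are IAO charges and bond orders are Wiberg bond orders in the IAO basis. By that count C8-N7 has made 69% of its change in bond order at the transition state, and C5-C8 has made 38% of its change in bond order. We also write down that on average the two forming and breaking bonds stand at 54% of their change in bond order. On the position of the saddle point along the path, the blind forecast that the transition state would be late does not hold: the saddle point is central.

That leaves the height. A second convention first: unless something else is named, an energy here is an electronic energy at B3LYP-D3(BJ)/def2-SVP in the gas phase, and a barrier is counted from the minimum at the reactant end of the path. The climb out of the hydrazone is a barrier in electronic energy above the minimum at the reactant end of the path at B3LYP-D3(BJ)/def2-SVP in the gas phase that comes to 70.1 kcal/mol. Set against this number, the blind forecast of 49.0 kcal/mol for the barrier in electronic energy above the minimum at the reactant end of the path at B3LYP-D3(BJ)/def2-SVP in the gas phase lies 21.1 kcal/mol under the calculated value.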